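I read the drawing before anything else. The cyclopropyl member is `C[C:1](=[CH2:4])[C:5](F)=[CH2:3].C/[N:2]=[CH:8]/C1CC1>>C[C:1]1=[C:5](F)[CH2:3][N:2](C)[C@@H:8](C2CC2)[CH2:4]1`. The diene `[CH2:4]=[C:1](C)[C:5](=[CH2:3])F` carries a methyl group on C1 and a fluorine on C5. The imine `C/[N:2]=[CH:8]/C1CC1` carries a methyl group on N2 and the cyclopropyl ring on C8. The propyl member keeps that diene and brings the imine `CCC/[CH:8]=[N:2]/C`, with a propyl chain on C8. That is the one change. It sits on C8, an atom that gains a bond. Two bonds form: C4-C8 and C3-N2. The product ring holds six atoms, N2 among them. C1-C5 rises to a double bond. C4-C1, C5-C3 and C8-N2 each drop to a single bond.

What should the group on C8 do? The forecaster reasoned that the bent bonds of the cyclopropyl ring would conjugate with the carbon-nitrogen double bond. It expected this to stabilize the starting imine and to push electron density onto it. It expected that conjugation to be largely lost as C8 became pyramidal. It expected the propyl chain to interact only weakly through its single bonds. The forecaster concluded that this loss would burden only the cyclopropyl member. It guessed that the propyl member would have the lower barrier, and it guessed the size of the gap.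

Unless something else is named, barriers are counted from the separated molecules and given in electronic energy, in the gas phase, at ωB97M-V/def2-TZVP//B3LYP-D3(BJ)/def2-SVP. The blind forecast that the propyl member would have the lower barrier holds: the barrier in electronic energy above the separated molecules at ωB97M-V/def2-TZVP//B3LYP-D3(BJ)/def2-SVP in the gas phase for the cyclopropyl member, 27.9 kcal/mol, is higher than that for the propyl member, 26.5 kcal/mol. As for the size of the gap, the blind forecast of 1.5 kcal/mol for the gap by which the propyl member would lie below the other, both barriers taken in electronic energy above the separated molecules at ωB97M-V/def2-TZVP//B3LYP-D3(BJ)/def2-SVP in the gas phase, came out 0.1 kcal/mol too large, which counts as a hit. In the calculation, the barrier in electronic energy above the separated molecules at ωB97M-V/def2-TZVP//B3LYP-D3(BJ)/def2-SVP in the gas phase of the propyl member lies 1.4 kcal/mol below that of the cyclopropyl member.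

I turn to the two transition states. By bond order is meant the Wiberg bond order in the IAO basis, by charge the IAO charge, at B3LYP-D3(BJ)/def2-SVP. The new bond at the changed carbon is C4-C8, and the other new bond is C3-N2. In the cyclopropyl member, C3-N2 is further along than C4-C8 at the transition state of the cyclopropyl member. Along the path, the transition state is early in both members. Across the pair, the two members are about the same in the mean share of their change in bond order that the two forming bonds have made, the charge on C3 and the charge on C8, all at the transition state. How evenly do the two bonds change? The synchronicity at the transition state of the propyl member, 0.84, is larger than that at the transition state of the cyclopropyl member, 0.64.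

Where does each step end? The reaction energy in electronic energy between the separate, relaxed molecules of the two sides at ωB97M-V/def2-TZVP//B3LYP-D3(BJ)/def2-SVP in the gas phase for the cyclopropyl member, -32.7 kcal/mol, and that for the propyl member, -32.7 kcal/mol, are about the same. I make one more check on the barriers. The barrier in electronic energy above the separated molecules at B3LYP-D3(BJ)/def2-SVP in the gas phase for the cyclopropyl member, 20.9 kcal/mol, and that for the propyl member, 20.4 kcal/mol, are about the same.

Now the charges, and I begin on the diene side. The charge on C4 at the transition state of the propyl member, -0.32 e, is more positive than that at the transition state of the cyclopropyl member, -0.35 e. Then I go to the imine nitrogen. The charge on N2 at the transition state of the cyclopropyl member, -0.19 e, is more positive than that at the transition state of the propyl member, -0.24 e. Does the charge on N2 go along with the barrier here?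

In this pair the lower barrier in electronic energy above the separated molecules at ωB97M-V/def2-TZVP//B3LYP-D3(BJ)/def2-SVP in the gas phase goes with the more negative charge on N2 at the transition state.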